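`FC(F)(F)[C:3]([CH:5]=[C:7]=[O:4])=[O:1].C[C:6](CC(F)F)=[O:10]`

One group changes between our two reactions: the group on C3 is trifluoromethyl in one and methyl in the other. Let us put both on the board, the trifluoromethyl member as `FC(F)(F)[C:3]([CH:5]=[C:7]=[O:4])=[O:1].C[C:6](CC(F)F)=[O:10]>>C[C@:6]1(CC(F)F)[O:1][C:3](C(F)(F)F)=[CH:5][C:7](=[O:4])[O:10]1` and the methyl member as `C[C:3](=[O:1])[CH:5]=[C:7]=[O:4].C[C:6](CC(F)F)=[O:10]>>C[C:3]1=[CH:5][C:7](=[O:4])[O:10][C@@:6](C)(CC(F)F)[O:1]1`. The partner is the same ketone in both, `CC(=O)CC(F)F`. We also draw the product of the trifluoromethyl member, `C[C@@]1(CC(F)F)OC(=O)C=C(C(F)(F)F)O1`, and we count six atoms in its ring.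

Now we walk around that ring. Two bonds form, O1-C6 and C7-O10. C3-C5 rises to a double bond, while O1-C3, C5-C7 and C6-O10 each drop to a single bond. Where does our group stand in all this? It sits on C3, an atom that gets no new bond but has its own bonds changing. C3 is directly bonded to O1, one end of the new O1-C6 bond. C7, the carbon of the other new bond, lies two bonds away from C3, by way of C5.

That leaves us with some open questions. What does the swap do to the barrier? Does it reach the bond beside it, the remote bond, or both?

We need our convention on the board. Barriers are counted from the separated molecules; unless something else is named they are given in electronic energy, in the gas phase, at ωB97M-V/def2-TZVP//B3LYP-D3(BJ)/def2-SVP. With that in place, the calculation finds that from the trifluoromethyl member to the methyl member the barrier in electronic energy above the separated molecules at ωB97M-V/def2-TZVP//B3LYP-D3(BJ)/def2-SVP in the gas phase goes up by 1.6 kcal/mol, from 1.3 kcal/mol to 2.9 kcal/mol.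

Now we look at the two saddle points, one bond at a time. The bond orders are of Wiberg's kind, in the IAO basis, at B3LYP-D3(BJ)/def2-SVP. As for their position on the path, the transition state is early in both members.

We begin with the new bond beside the group. In the optimised structures, O1-C6 at the transition state of the methyl member, 2.29 Å, is shorter than that bond at the transition state of the trifluoromethyl member, 2.37 Å. Then we turn to the remote bond, where C7-O10 at the transition state of the trifluoromethyl member, 1.95 Å, is shorter than that bond at the transition state of the methyl member, 1.99 Å.

What do the two bonds look like within each member? For the trifluoromethyl member, O1-C6 at the transition state of the trifluoromethyl member, 2.37 Å, is longer than C7-O10, 1.95 Å, and C7-O10 is further along than O1-C6 at the transition state of the trifluoromethyl member. For the methyl member, C7-O10 at the transition state of the methyl member, 1.99 Å, is shorter than O1-C6, 2.29 Å.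

How evenly do the two new bonds share the work in each member? Here, the two members are about the same in the share of its change in bond order that O1-C6 has made and the share of its change in bond order that C7-O10 has made, all at the transition state.

Where does each member end up once the ring has closed? Computed, the reaction energy in electronic energy between the separate, relaxed molecules of the two sides at ωB97M-V/def2-TZVP//B3LYP-D3(BJ)/def2-SVP in the gas phase for the trifluoromethyl member, -28.2 kcal/mol, is higher than that for the methyl member, -29.3 kcal/mol.

We still want to see how far the effect on the barrier hangs on the energy method. In the calculation, the barrier in electronic energy above the separated molecules at B3LYP-D3(BJ)/def2-SVP in the gas phase for the methyl member, -4.3 kcal/mol, is higher than that for the trifluoromethyl member, -5.8 kcal/mol.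

And the O1-C6 distance at the transition state, beside the barrier?

In this pair the lower barrier in electronic energy above the separated molecules at ωB97M-V/def2-TZVP//B3LYP-D3(BJ)/def2-SVP in the gas phase goes with the longer O1-C6 distance at the transition state.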